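What lay before the forecaster was the pair of drawn structures, `C/[N:2]=[C:9](\N)[CH:1](N)[C:4]#N` and `CN(C#N)/C(N)=C\N`, the list of bonds that change, and the level and medium of the calculation. No energy, no length and no bond order was in view.

What do the structures alone say? In the reactant the cyano carbon C4 hangs on C1, a carbon that also bears an amino group and a hydrogen. C1 is joined to C9, which carries a second amino group and is doubly bonded to N2, the nitrogen with the methyl group. In the product C4 sits on N2. So N2-C4 forms, C1-C4 breaks, C1-C9 rises to a double bond, and C9-N2 drops to a single bond. The reacting atoms C1, C9, N2 and C4 close a ring of four at the transition state.

How high did the forecaster think the climb would be? The forecaster judged a direct shift of this type to be electronically unfavourable as a single event. It reasoned that the cyano group could nevertheless migrate with ease, with the transition state taking on charge separation, an anion-like cyanide above a cationic three-atom fragment. The forecaster thought that the two amino groups and the methyl group would stabilise that cation, and that the barrier should come down as a result. It expected the lack of a solvent to keep the cost up all the same.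

What did it picture for the geometry? The forecaster pictured C4 bridging over C9, partly bonded to both ends at once. Both partial bonds were expected to be stretched to much the same length, with the forming one guessed a shade shorter than the breaking one. The forecaster assumed that the energy of the step would not push the saddle point away from the midpoint, so it expected a central transition state.

Now the lengths. C1-C4 starts from a C1-C4 distance of 1.47 Å at the reactant end of the path, and the optimised saddle point has a C1-C4 distance of 1.97 Å at the transition state. The forecast of 2.05 Å for C1-C4 was 0.08 Å too long, which counts as a hit.

The other partial bond is the one to nitrogen. The same structure shows an N2-C4 distance of 1.45 Å, to be set beside an N2-C4 distance of 1.33 Å at the product end of the path. On this distance, the blind forecast of 2.00 Å for N2-C4 at the transition state was 0.55 Å too long.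

How far have the bonds come at that point? A convention is needed here: the bond orders are of Wiberg's kind, in the IAO basis and the charges are IAO charges, at B3LYP-D3(BJ)/def2-SVP. By this count N2-C4 has made 76% of its change in bond order at the transition state, while C1-C4 has made 55% of its change in bond order. In addition, on average the two forming and breaking bonds stand at 65% of their change in bond order. As to where the saddle point lies on the path, the blind forecast that the transition state would be central does not hold: the saddle point is late.

What remains is the height. One more convention applies: unless something else is named, an energy here is an electronic energy at ωB97M-V/def2-TZVP on geometries from B3LYP-D3(BJ)/def2-SVP in the gas phase, and a barrier is counted from the minimum at the reactant end of the path. The two ends of the path are separated by a 15.1 kcal/mol reaction energy in electronic energy between the minima at the two ends of the path at ωB97M-V/def2-TZVP//B3LYP-D3(BJ)/def2-SVP in the gas phase. For the climb itself the calculation arrives at a 66.9 kcal/mol barrier in electronic energy above the minimum at the reactant end of the path at ωB97M-V/def2-TZVP//B3LYP-D3(BJ)/def2-SVP in the gas phase. The blind forecast of 40.0 kcal/mol for the barrier in electronic energy above the minimum at the reactant end of the path at ωB97M-V/def2-TZVP//B3LYP-D3(BJ)/def2-SVP in the gas phase was 26.9 kcal/mol too low.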